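I read the drawing. `N(C([C:1](=[CH2:2])NC(c1nccnc1)=O)=O)C(=C)C(=O)OC.C[CH:6]C>>C(=O)(NC(=C)C(=O)OC)[C:1](NC(=O)c1nccnc1)[CH2:2][CH:6](C)C` C2 is a methylene carbon, double-bonded to C1. C1 carries two groups: an amide nitrogen acylated by a pyrazine ring, and an amide carbonyl group. C6 is the radical carbon of the isopropyl radical, and it bears two methyl groups. What must change? C2-C6 forms. C2-C1 turns into a single bond. In the product the unpaired electron is drawn on C1.

In kind, the step is an addition of a carbon radical to the unsubstituted end of an alkene that bears a carbonyl group.

What can I get from the structures? The forecaster reasoned that delocalisation onto both groups on C1 would make the addition exothermic. An early transition state should result. The forecaster expected charge to flow from the radical into the alkene, and that flow should lower the barrier. The two methyl groups on C6 should carry some cost. In the gas phase, the substrate should hold the radical by dispersion. The forecaster argued that part of that contact would be given up at the saddle point, and that this would push the barrier up.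

Now the geometry. In the reactant I read C2-C1 measuring 1.33 Å at the path's reactant end. At the saddle point I read C2-C1 measuring 1.35 Å at the saddle, beside C2-C6 measuring 2.41 Å in the transition structure. On the forming bond, the forecast of 2.31 Å for C2-C6 ended up 0.10 Å too short.

How high is the step? The scale is gas-phase electronic energy, from the complex of the two partners. The neural network potential OrbMol v2 provided both geometries and energies. The computation shows a barrier that comes to 3.8 kcal/mol. The blind forecast of 7.0 kcal/mol for the barrier came out 3.2 kcal/mol too high. Only one starting arrangement and conformer of the partners was followed.

What about the product? I find C2-C6 of length 1.55 Å at the product end, next to C2-C1 measuring 1.49 Å at the end of the path. For the whole step I write down a reaction energy of -33.2 kcal/mol from start to end of the path. The potential stands in for ωB97M-V in def2-TZVPD.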